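Start with the drawing, and look at what sits on the reacting atoms: `[cH:5]1[cH:3][n:9][n:2][cH:6][n:10]1.[CH2:8]=[CH2:4]>>[CH:5]1=[N:10][C@@H:6]2[N:2]=[N:9][C@H:3]1[CH2:8][CH2:4]2`. C3 and C6 of the ring each carry a hydrogen. C6 stands between N2 and N10, and C3 stands between N9 and C5. Two bonds form, C3-C8 and C6-C4, and here both alkene carbons carry hydrogens alone.

Now the one change: in `[CH2:8]=[CH:4]C` a methyl group replaces a hydrogen on C4. You see that the group sits directly on an atom that gains a bond, the one to C6. C8 stays a methylene end and bonds to C3.

What would you predict from the structures alone? The forecaster reasoned that a methyl group should push up the filled pi orbital of the alkene. The forecaster expected a narrower gap to the empty orbital of the ring and a faster reaction for the methyl member. The methyl group should also be pushed against the ring and the two nitrogens beside C6 as C6-C4 forms. The forecaster judged that the electronic effect would outweigh this push. The forecaster concluded that the methyl member would have the lower barrier, and it guessed a gap between the two.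

The level is ωB97M-V/def2-TZVP//B3LYP-D3(BJ)/def2-SVP in the gas phase and the energies are given in electronic energy, unless something else is named; a barrier is counted from the separated molecules. The blind forecast that the methyl member would have the lower barrier does not hold: the barrier in electronic energy above the separated molecules at ωB97M-V/def2-TZVP//B3LYP-D3(BJ)/def2-SVP in the gas phase for the hydrogen member, 18.3 kcal/mol, is lower than that for the methyl member, 19.7 kcal/mol. As for the size of the gap, the blind forecast of 1.5 kcal/mol for the gap by which the methyl member would lie below the other, both barriers taken in electronic energy above the separated molecules at ωB97M-V/def2-TZVP//B3LYP-D3(BJ)/def2-SVP in the gas phase, came out 2.9 kcal/mol too large. How far apart do the two barriers stand, then? The barrier in electronic energy above the separated molecules at ωB97M-V/def2-TZVP//B3LYP-D3(BJ)/def2-SVP in the gas phase of the methyl member lies 1.4 kcal/mol above that of the hydrogen member.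

Now turn to the transition states, and begin at C6-C4, the bond at the carbon you changed. The hydrogen member shows a C6-C4 distance of 2.13 Å at the transition state of the hydrogen member, and the methyl member shows a C6-C4 distance of 2.16 Å at the transition state of the methyl member. What about the other new bond, at the methylene end? C3-C8 at the transition state of the hydrogen member, 2.16 Å, is longer than that bond at the transition state of the methyl member, 2.12 Å. Inside the methyl member, C3-C8 at the transition state of the methyl member, 2.12 Å, is shorter than C6-C4, 2.16 Å.

For the progress of each bond, note that bond orders are Wiberg bond orders in the IAO basis, at B3LYP-D3(BJ)/def2-SVP. How far has each forming bond come? C6-C4 and C3-C8 are about equally far along at the transition state of the hydrogen member, and C3-C8 and C6-C4 are about equally far along at the transition state of the methyl member. Across the pair, the two members are about the same in the mean share of their change in bond order that the two forming bonds have made and the synchronicity, all at the transition state. Along the path, the transition state is central in both members.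

Where does the step end? In both products N9-N2 rises to a double bond, C5-N10 rises to a double bond and C8-C4 drops to a single bond. The reaction energy in electronic energy between the separate, relaxed molecules of the two sides at ωB97M-V/def2-TZVP//B3LYP-D3(BJ)/def2-SVP in the gas phase for the hydrogen member, -21.1 kcal/mol, is lower than that for the methyl member, -19.5 kcal/mol.

Finally, look at the barriers once again: the barrier in electronic energy above the separated molecules at B3LYP-D3(BJ)/def2-SVP in the gas phase for the hydrogen member, 14.9 kcal/mol, is lower than that for the methyl member, 16.1 kcal/mol.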